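In the ketene `C[CH:8]=[C:6]=O`, a methyl group and a hydrogen sit on C8, and the neighbouring carbon C6 bears a doubly bonded oxygen. In the alkene `CCO[CH:3]=[CH2:7]`, an ethoxy group sits on C3 through its oxygen, and C7 is a methylene end. The product as drawn is `CCO[C@@H:3]1[C:6](=O)[C@@H:8](C)[CH2:7]1`. The step drawn here, read from left to right, is a [2+2] cycloaddition of a ketene with an alkene to a cyclobutanone. Two bonds are new on the product side: C8-C7 forms and C6-C3 forms. C8-C6 drops to a single bond, and C3-C7 drops to a single bond, with no atom leaving either molecule. The product contains one four-membered ring of carbon atoms with a ketone oxygen on it. The ketone carbon C6 stands between C3, which bears the ethoxy group and one hydrogen, and C8, which bears the methyl group and one hydrogen, while C7 stands opposite C6 as a ring methylene. Both C3 and C8 are stereocentres, each with its configuration fixed in the drawing. All energies are electronic energies in the gas phase; both levels are run on one set of geometries, from B3LYP-D3(BJ)/def2-SVP; reaction energies are differences between the separate, relaxed molecules of the two sides. The reaction energy of this step is -20.2 kcal/mol at M06-2X/def2-TZVP, -23.2 kcal/mol at ωB97M-V/def2-TZVP: a shift of -3.0 kcal/mol. Over 85 counted steps of this class, the shift has its median at -2.9 kcal/mol; -3.6 kcal/mol to -2.5 kcal/mol holds eight of ten; among those counted, this step lies inside that span. With a further step of this class in hand, take 2.9 kcal/mol off its reaction energy at M06-2X/def2-TZVP to estimate the one at ωB97M-V/def2-TZVP, allowing 0.7 kcal/mol (how far the span above reaches from its median); such a margin covers the move from one level to the other and says nothing of the error left at the second. Worked on this step, -20.2 kcal/mol less 2.9 kcal/mol makes -23.1 kcal/mol, against -23.2 kcal/mol at ωB97M-V/def2-TZVP, 0.1 kcal/mol away, inside the margin.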